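`FC=[C:6]=[O:3].CC(C)[CH:4]=[C:7]=O`

The forecaster thought these two ketenes would be electronically well matched. It expected a polar step. It reasoned that the alkyl group should push density onto C4. It reasoned that fluorine should pull density away from C6, the central ketene carbon. That carbon should already be the electrophilic site. The forecaster concluded that C4 should attack C6 while O3 only begins to swing toward C7. It assumed that the ring closure would be one concerted event. It pictured the two cumulenes approaching roughly perpendicular, and it expected that approach to keep C7-O3 long while C4-C6 reached partial-bond range. The forecaster argued that the fluorine on one ketene and the alkyl group on the other should bring the barrier below that of the parent dimerization. It reasoned that an electronic energy should reflect bond reorganization alone, since entropy is left out of it. The forecaster reasoned that the leading bond should be partly made and the trailing one hardly started, and it concluded that the transition state should be central overall.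

I leave those expectations there and read the drawing myself. I use no number yet. The drawn product holds a four-membered ring.

As drawn, from left to right, this step is a [2+2] cycloaddition of two ketenes to a 4-alkylidene beta-lactone (the diketene type).

Partner A is `[O:3]=[C:6]=CF`, which bears O3 and C6, and partner B is `CC(C)[CH:4]=[C:7]=O`, which bears C4 and C7.

I count what must change. Two bonds form, C4-C6 and C7-O3. C4-C7 drops to a single bond. C6-O3 drops to a single bond too. C6 keeps a double bond to the fluorinated carbon, so the new ring carries an exocyclic alkene. C7 keeps its oxygen as a carbonyl group. The isopropyl group stays on C4. That settles the drawing.

Now the saddle point. I start with the new carbon-carbon bond. The optimised structure has C4-C6 at 1.73 Å at the transition state. The forecast of 2.10 Å for C4-C6 was 0.37 Å too long.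

I move on to the new carbon-oxygen bond. The same structure has C7-O3 at 2.49 Å. The forecast of 2.50 Å for C7-O3 was 0.01 Å too long, which counts as a hit.

I want a scale for those two lengths. For comparison, I note C4-C6 at 1.51 Å at the product end of the path and C7-O3 at 1.40 Å.

How far has each bond travelled? By bond order is meant the Wiberg bond order in the IAO basis, by charge the IAO charge, at B3LYP-D3(BJ)/def2-SVP. The saddle point carries a C4-C6 bond order of 0.63 at the transition state and a C7-O3 bond order of 0.11. For the two drawn double bonds I find a C4-C7 bond order of 1.25 and a C6-O3 bond order of 1.51. C4-C6 has covered 63% of the way to its product bond order. C7-O3 has covered 11% of the way to its product bond order. On average the two forming bonds stand at 37% of their change in bond order.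

So what does this saddle point look like? The blind forecast that the transition state would be central does not hold: this is an early transition state. The path has a single stage. Along the path C7-O3 lags behind C4-C6.

Next question: where does the charge go? I count it molecule by molecule. Partner B has given up 0.49 e of charge at the transition state, and partner A has taken up 0.49 e of charge at the transition state. I check the oxygen on its own and set O3 with a charge of -0.26 e at the reactant end of the path beside O3 with a charge of -0.53 e at the transition state.

What do the frontier orbitals look like? Partner B brings the HOMO of partner B at -6.2 eV at B3LYP-D3(BJ)/def2-SVP. Partner A brings the LUMO of partner A at -2.3 eV at B3LYP-D3(BJ)/def2-SVP. For the opposite pairing I note the HOMO of partner A at -6.6 eV at B3LYP-D3(BJ)/def2-SVP and the LUMO of partner B at -1.0 eV at B3LYP-D3(BJ)/def2-SVP. The gap from the HOMO of partner A to the LUMO of partner B at B3LYP-D3(BJ)/def2-SVP, 5.6 eV, is larger than the gap from the HOMO of partner B to the LUMO of partner A at B3LYP-D3(BJ)/def2-SVP, 4.0 eV.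

That leaves the energy. I split it into the cost of bending and the payoff of contact. Barriers are counted from the separated molecules; unless something else is named they are given in electronic energy, in the gas phase, at ωB97M-V/def2-TZVP//B3LYP-D3(BJ)/def2-SVP.

Bending comes up now. The electronic distortion energy of partner B at B3LYP-D3(BJ)/def2-SVP in the gas phase, 11.0 kcal/mol, is smaller than that of partner A, 24.4 kcal/mol. Contact answers with an electronic interaction energy of -29.8 kcal/mol between the two distorted partners at the transition state at B3LYP-D3(BJ)/def2-SVP in the gas phase. The 24.4 kcal/mol of electronic energy to distort partner A, the 11.0 kcal/mol of electronic energy to distort partner B and the electronic interaction energy of -29.8 kcal/mol between them add up to the barrier of 5.6 kcal/mol in electronic energy above the separated molecules at B3LYP-D3(BJ)/def2-SVP in the gas phase.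

I note the whole step as well: it carries a reaction energy of -42.5 kcal/mol in electronic energy between the separate, relaxed molecules of the two sides at ωB97M-V/def2-TZVP//B3LYP-D3(BJ)/def2-SVP in the gas phase.

One height remains. The climb comes out as an 8.1 kcal/mol barrier in electronic energy above the separated molecules at ωB97M-V/def2-TZVP//B3LYP-D3(BJ)/def2-SVP in the gas phase. The blind forecast of 20.0 kcal/mol for the barrier in electronic energy above the separated molecules at ωB97M-V/def2-TZVP//B3LYP-D3(BJ)/def2-SVP in the gas phase was 11.9 kcal/mol too high.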